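`C/[N+:7]([CH2-:1])=[CH:6]/C#N.[CH:3]#[CH:8]`

Two bonds have to form, C6-C3 and C1-C8, while C3-C8 drops from a triple to a double bond, in the reaction `C/[N+:7]([CH2-:1])=[CH:6]/C#N.[CH:3]#[CH:8]>>C[N:7]1[CH2:1][CH:8]=[CH:3][C@H:6]1C#N`. The step drawn here, read from left to right, is a 1,3-dipolar cycloaddition of an azomethine ylide to an alkyne. On the left stands the ylide `[CH2-:1]/[N+:7](C)=[CH:6]\C#N`: N7 bears a positive formal charge and a methyl group, C1 is a methylene end with a negative formal charge, and C6 carries one hydrogen and the cyano group. Its partner is acetylene, `[CH:3]#[CH:8]`, whose C3 and C8 each carry one hydrogen. On the right stands `C[N:7]1[CH2:1][CH:8]=[CH:3][C@H:6]1C#N`, a neutral molecule built on a five-membered ring that holds one nitrogen. In this ring, N7 carries no formal charge and is singly bonded to C1, C6 and the methyl carbon. C6, bearing the cyano group and one hydrogen, is a stereocentre, drawn with one defined configuration. Reaction energies are differences between the separate, relaxed molecules of the two sides; all energies are electronic energies in the gas phase; both levels are run on one set of geometries, from B3LYP-D3(BJ)/def2-SVP. From B3LYP-D3(BJ)/def2-SVP to B3LYP-D3(BJ)/def2-TZVP this step's reaction energy goes from -74.2 kcal/mol to -67.5 kcal/mol; that is a shift of +6.7 kcal/mol. Over 482 counted steps of this class, the shift has its median at +7.2 kcal/mol; +5.8 kcal/mol to +8.2 kcal/mol holds eight of ten; this step, one of those counted, lies inside that span. With a further step of this class in hand, the estimate of the reaction energy at B3LYP-D3(BJ)/def2-TZVP is the value at B3LYP-D3(BJ)/def2-SVP plus 7.2 kcal/mol, with a margin of 1.4 kcal/mol, as far as that span reaches from the median; that margin is on the change of level alone. Applied to this step, the rule turns -74.2 kcal/mol into -67.0 kcal/mol (plus 7.2 kcal/mol); at B3LYP-D3(BJ)/def2-TZVP the calculation gives -67.5 kcal/mol; the two values lie 0.5 kcal/mol apart, inside the margin.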